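On the left I see `N#Cc1ccc([N:5]=[N+:8]=[N-:2])cc1`: an azide on a benzene ring, with a cyano group para to N5, the azide nitrogen bound to the ring, and N2 at the free end. Its partner is `O=[N+]([O-])[C:4]1=[CH:6]CCC1`, a five-membered ring whose double bond joins C4, which bears a nitro group, to C6, which bears one hydrogen. The drawing ends at `N#Cc1ccc([N:5]2[N:8]=[N:2][C@:4]3([N+](=O)[O-])CCC[C@H:6]23)cc1`, where a new five-membered ring with three nitrogens is fused to the old carbon ring. Two bonds form, N5-C6 and N2-C4, and C6-C4 and N5-N8 each drop to a single bond. As drawn, from left to right, this step is a 1,3-dipolar cycloaddition of an azide to an alkene.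

The forecaster reasoned that the cyano group would lower the azide's filled orbital and raise the barrier. The forecaster expected the five-membered ring of the alkene to help the addition slightly. For the overall energy, the forecaster reasoned that two new single bonds in place of two pi bonds should release energy. Part of that gain should be given back by the fused pair of rings and by the nitro group on the new quaternary carbon.

For what follows, energies are given in electronic energy at ωB97M-V/def2-TZVP//B3LYP-D3(BJ)/def2-SVP in the gas phase and a barrier is counted from the separated molecules, unless something else is named. The step has a 15.6 kcal/mol barrier above the separated molecules, in electronic energy at ωB97M-V/def2-TZVP//B3LYP-D3(BJ)/def2-SVP in the gas phase. The blind forecast of 23.0 kcal/mol for the barrier in electronic energy above the separated molecules at ωB97M-V/def2-TZVP//B3LYP-D3(BJ)/def2-SVP in the gas phase turned out 7.4 kcal/mol too high.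

Now I go through the other kinds of energy, with the same saddle point and the same separated molecules. Zero-point energy is the first correction, and it leaves a 16.5 kcal/mol barrier above the separated molecules, in electronic energy with zero-point energy at ωB97M-V/def2-TZVP//B3LYP-D3(BJ)/def2-SVP in the gas phase. Enthalpy comes next, with a 16.1 kcal/mol barrier above the separated molecules, in enthalpy at ωB97M-V/def2-TZVP//B3LYP-D3(BJ)/def2-SVP in the gas phase. The free energy gives a 29.5 kcal/mol barrier above the separated molecules, in free energy (harmonic, 1 atm) at ωB97M-V/def2-TZVP//B3LYP-D3(BJ)/def2-SVP in the gas phase. Treating the low modes after Grimme gives a 30.7 kcal/mol barrier above the separated molecules, in free energy (low modes after Grimme, 1 atm) at ωB97M-V/def2-TZVP//B3LYP-D3(BJ)/def2-SVP in the gas phase.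

The standard state of a free energy for dissolved molecules is the agreed concentration at which each species is counted. On a molar footing the step shows a 27.6 kcal/mol barrier above the separated molecules, in free energy (harmonic, 1 M) at ωB97M-V/def2-TZVP//B3LYP-D3(BJ)/def2-SVP in the gas phase. With the low modes after Grimme, that footing gives a 28.8 kcal/mol barrier above the separated molecules, in free energy (low modes after Grimme, 1 M) at ωB97M-V/def2-TZVP//B3LYP-D3(BJ)/def2-SVP in the gas phase.

So far the count has started from the two separated molecules. The two partners also form a complex, and that minimum is a starting point of its own. From the complex, the step has a 22.1 kcal/mol barrier above the complex of the two partners, in electronic energy at ωB97M-V/def2-TZVP//B3LYP-D3(BJ)/def2-SVP in the gas phase. In free energy, the same start gives a 25.0 kcal/mol barrier above the complex of the two partners, in free energy (harmonic, 1 atm) at ωB97M-V/def2-TZVP//B3LYP-D3(BJ)/def2-SVP in the gas phase.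

Now to where the step leads. The path shows a -27.1 kcal/mol reaction energy between the minima at the two ends of the path, in electronic energy at ωB97M-V/def2-TZVP//B3LYP-D3(BJ)/def2-SVP in the gas phase. The geometry method gives a -21.6 kcal/mol reaction energy between the minima at the two ends of the path, in electronic energy at B3LYP-D3(BJ)/def2-SVP in the gas phase. The relaxed molecules show a -33.6 kcal/mol reaction energy between the separate, relaxed molecules of the two sides, in electronic energy at ωB97M-V/def2-TZVP//B3LYP-D3(BJ)/def2-SVP in the gas phase. The blind forecast of -30.0 kcal/mol for the reaction energy in electronic energy between the separate, relaxed molecules of the two sides at ωB97M-V/def2-TZVP//B3LYP-D3(BJ)/def2-SVP in the gas phase turned out 3.6 kcal/mol too high.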